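`O=[C:1](O)[O:8][CH2:7][OH:9]`

C1-O9 has to form, C1-O8 and C7-O9 have to break, and C7-O8 has to change as well, all in this reaction: `O=[C:1](O)[O:8][CH2:7][OH:9]>>[O:8]=[CH2:7].O=[C:1](O)[OH:9]`. A class means here the same pattern of bonds that form, break or change their order, between the same elements; its members are steps of two public data sets, computed anew.

Take the left side from the carbonyl end. C1 is the carbon of a carbonic acid unit, and it bears a carbonyl oxygen, a hydroxyl group and O8. O8 is the link to C7, a methylene carbon with two hydrogens. C7 also bears O9, a hydroxyl oxygen with its own hydrogen. The whole molecule is hydroxymethyl hydrogen carbonate, the monoester of carbonic acid in which C7 is bonded to two oxygens, O8 and O9. One molecule stands on the left and two on the right, and nothing else takes part in the step.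

Now the changes at these four atoms. C1-O9 forms as a new bond and C7-O9 breaks, which hands O9 from C7 over to C1. C1-O8 breaks, and C7-O8 rises to a double bond. The new bond gives C1 a second hydroxyl group, making carbonic acid, and the new double bond makes O8 and C7 the carbonyl group of formaldehyde. The carbonyl oxygen and the hydroxyl group on C1 carry over as drawn, as do the two hydrogens on C7 and the hydrogen on O9. At the saddle point the reacting atoms form a ring of four atoms: C1, O8, C7 and O9.

Both barriers are electronic energies in the gas phase, counted from the minimum at the reactant end of the path, on geometries from B3LYP-D3(BJ)/def2-SVP. At B3LYP/def2-SVP this step's barrier is 63.0 kcal/mol, at B3LYP-D3(BJ)/def2-SVP 62.5 kcal/mol: a move by -0.5 kcal/mol. That move has a median of -0.7 kcal/mol in its class (112 steps computed alike) and runs from -1.5 kcal/mol to -0.1 kcal/mol in eight of ten: this step lies inside that span. A next step of this class computed alike: its barrier at B3LYP/def2-SVP plus the class's median, give or take 0.8 kcal/mol, is what to expect at B3LYP-D3(BJ)/def2-SVP: it held in eight of ten or more of these steps. On this step itself 63.0 kcal/mol with the median added gives 62.3 kcal/mol, 0.2 kcal/mol from the 62.5 kcal/mol at B3LYP-D3(BJ)/def2-SVP: within that allowance; without the median added the miss is 0.5 kcal/mol; this step is one of the 112 steps counted.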